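`c1ccc([CH:9]=[N+:4]=[N-:7])cc1.c1coc([C:6]#[CH:1])c1`

Each alkyne in this series has a hydrogen on its terminal carbon C1 and a varying group on C6. Each meets the same diazo compound `[N-:7]=[N+:4]=[CH:9]c1ccccc1`, whose carbon C9 bears a phenyl group and a hydrogen, with N4 in the middle of the chain and N7 at its end. For the 2-furyl member the drawn reaction is `c1ccc([CH:9]=[N+:4]=[N-:7])cc1.c1coc([C:6]#[CH:1])c1>>c1ccc([C@@H:9]2[N:4]=[N:7][CH:1]=[C:6]2c2ccco2)cc1`. Two bonds form in every member: C9-C6 and N7-C1. C9-N4 drops to a single bond, and C6-C1, a triple bond in the alkyne, stands as a double bond in the product. The group on C6 is 2-furyl in `[CH:1]#[C:6]c1ccco1`, cyanomethyl in `[CH:1]#[C:6]CC#N`, 3-furyl in `[CH:1]#[C:6]c1ccoc1`, oxazol-2-yl in `[CH:1]#[C:6]c1ncco1` and difluoromethyl in `[CH:1]#[C:6]C(F)F`. Three of these groups are five-membered rings joined to C6 through a ring carbon. In the 2-furyl group that carbon is bonded to the ring oxygen, in the 3-furyl group one carbon separates it from the oxygen, and in the oxazol-2-yl group it lies between ring oxygen and ring nitrogen. The other two groups are joined to C6 through a saturated carbon. In the cyanomethyl group this is a methylene carbon bearing the cyano group, and in the difluoromethyl group it bears two fluorine atoms and one hydrogen.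

The forecaster reasoned that the barrier would depend chiefly on how low the empty orbital of the alkyne lay and on how well the group on C6 took up polarization. Groups that conjugated with the triple bond and drew electron density from it should help the most. The forecaster expected that the oxazol-2-yl group would give the lowest barrier because it would both conjugate and withdraw strongly. The 2-furyl group should come next because its extended pi system would still lower the empty orbital of the alkyne. The 3-furyl group should stand behind it because it would conjugate less effectively. The difluoromethyl group would withdraw only inductively and should come after the conjugated rings. The cyanomethyl group was expected to give the highest barrier of the five because its cyano group would be insulated and because the forecaster mistook its inductive pull for the weakest, though that of the 3-furyl group is weaker.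

For the energies that come next, unless something else is named, barriers are counted from the separated molecules and given in electronic energy, in the gas phase, at ωB97M-V/def2-TZVP//B3LYP-D3(BJ)/def2-SVP. The blind forecast that the barriers would rise in the order the oxazol-2-yl member, the 2-furyl member, the 3-furyl member, the difluoromethyl member and the cyanomethyl member does not hold: in rising order of the barrier in electronic energy above the separated molecules at ωB97M-V/def2-TZVP//B3LYP-D3(BJ)/def2-SVP in the gas phase: the difluoromethyl member, 11.0 kcal/mol, and the oxazol-2-yl member, 11.0 kcal/mol, about the same; the cyanomethyl member, 12.5 kcal/mol; the 2-furyl member, 13.9 kcal/mol; the 3-furyl member, 16.0 kcal/mol. The spread amounts to a range of 5.0 kcal/mol between the lowest and the highest value of the barrier in electronic energy above the separated molecules at ωB97M-V/def2-TZVP//B3LYP-D3(BJ)/def2-SVP in the gas phase in the series.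

How far have the two forming bonds come at these saddle points? For this question, the bond orders are of Wiberg's kind, in the IAO basis, at B3LYP-D3(BJ)/def2-SVP. The transition state is early in all five members. The two forming bonds have made 26% of their change in bond order on average at the transition state of the oxazol-2-yl member, and the two forming bonds have made 28% of their change in bond order on average at the transition state of the 3-furyl member. How evenly do the two bonds change? The computed structures have a synchronicity of 0.97 at the transition state of the 2-furyl member, a synchronicity of 0.93 at the transition state of the cyanomethyl member and a synchronicity of 0.95 at the transition state of the 3-furyl member. Beside these stand a synchronicity of 0.94 at the transition state of the oxazol-2-yl member and a synchronicity of 0.94 at the transition state of the difluoromethyl member. At the transition state of the difluoromethyl member, C9-C6 and N7-C1 are about equally far along, and at the transition state of the 3-furyl member, N7-C1 and C9-C6 are about equally far along.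

Next comes the energy of the whole step, member by member. The calculation arrives at a reaction energy of -56.4 kcal/mol in electronic energy between the separate, relaxed molecules of the two sides at ωB97M-V/def2-TZVP//B3LYP-D3(BJ)/def2-SVP in the gas phase for the 2-furyl member. Beside it stands a reaction energy of -55.5 kcal/mol in electronic energy between the separate, relaxed molecules of the two sides at ωB97M-V/def2-TZVP//B3LYP-D3(BJ)/def2-SVP in the gas phase for the cyanomethyl member. A third value is a reaction energy of -54.5 kcal/mol in electronic energy between the separate, relaxed molecules of the two sides at ωB97M-V/def2-TZVP//B3LYP-D3(BJ)/def2-SVP in the gas phase for the 3-furyl member. The fourth is a reaction energy of -57.6 kcal/mol in electronic energy between the separate, relaxed molecules of the two sides at ωB97M-V/def2-TZVP//B3LYP-D3(BJ)/def2-SVP in the gas phase for the oxazol-2-yl member. The fifth is a reaction energy of -56.8 kcal/mol in electronic energy between the separate, relaxed molecules of the two sides at ωB97M-V/def2-TZVP//B3LYP-D3(BJ)/def2-SVP in the gas phase for the difluoromethyl member. Does the reaction energy go along with the barrier here?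

Among the five members, in every pair that differs in both, the lower barrier in electronic energy above the separated molecules at ωB97M-V/def2-TZVP//B3LYP-D3(BJ)/def2-SVP in the gas phase goes with the lower reaction energy between the separate, relaxed molecules of the two sides; in three further pairs the barrier differs though the reaction energy does not.

The remaining quantity is the geometry of the saddle points, where the reacting atoms form a ring of five atoms. The optimised structures show C9-C6 at 2.29 Å and N7-C1 at 2.22 Å at the transition state of the 2-furyl member, C9-C6 at 2.26 Å and N7-C1 at 2.25 Å at the transition state of the cyanomethyl member and C9-C6 at 2.31 Å and N7-C1 at 2.15 Å at the transition state of the 3-furyl member. Two further geometries complete the series: C9-C6 at 2.27 Å and N7-C1 at 2.26 Å at the transition state of the oxazol-2-yl member and C9-C6 at 2.25 Å and N7-C1 at 2.27 Å at the transition state of the difluoromethyl member. Does the N7-C1 distance at the transition state go along with the barrier?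

Among the five members, in every pair that differs in both, the lower barrier in electronic energy above the separated molecules at ωB97M-V/def2-TZVP//B3LYP-D3(BJ)/def2-SVP in the gas phase goes with the longer N7-C1 distance at the transition state; in three further pairs the barrier differs though that distance does not.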